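`C[C:7]#[C:8]O.C#[C:2][C:9](C)=O`

Four carbons make up the ring in which everything changes: C9, C2, C8 and C7. Two of them, C7 and C8, are the triple-bonded carbons of `C[C:7]#[C:8]O`; C7 carries a methyl group and C8 a hydroxyl group. The other two come from `C#[C:2][C:9](C)=O`, where C9 is the carbonyl carbon, with its own methyl group, and C2 is the inner carbon of the terminal alkyne. In that reactant C9 and C2 are joined by a single bond.

Set beside this the product, `C#[C:2]/[C:8](O)=[C:7](/C)[C:9](C)=O`. The acetyl group now sits on C7 and the ethynyl group on C8. So C9-C7 forms, C2-C8 forms, and C9-C2 breaks, while C8-C7 drops to a double bond. In effect the ketone's carbon-carbon single bond is split and its two pieces are laid onto the two ends of the other alkyne.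

What is open from the drawings alone? How close has each end of the ketone fragment come to its new partner at the saddle point, and how stretched is the bond that must be given up?

The RGD1 data set reports no path followed from this saddle point at a DFT level; it assigned the saddle point to this reaction with a trained classifier. The saddle point and the energies are the set's: electronic energies at B3LYP-D3/TZVP in the gas phase, each side as the set optimised it, each molecule on its own. Ours, at B3LYP-D3(BJ)/def2-SVP on the set's geometries, are the bond orders (Wiberg, IAO basis) and the IAO charges.

The optimised saddle point shows lengths of 1.65 Å for C9-C7 and 2.07 Å for C2-C8 and 1.63 Å for C9-C2 at the transition state. Distances alone do not tell how much bonding is there, and the bond orders speak to that: the bond order of C9-C7 at the transition state, 0.71, is larger than that of C2-C8, 0.28. Counted as shares of the change between reactant and product, C9-C7 has made 73% of its change in bond order at the transition state, and C2-C8 has made 25% of its change in bond order. On the two new bonds, then: at the transition state, C2-C8 is less advanced than C9-C7. What about the bond that has to go? For that one, C9-C2 has made 27% of its change in bond order at the transition state, and at the transition state, C9-C2 is less advanced than C9-C7. And does the whole picture look like the reactants or like the product? Over the ring, the three forming and breaking bonds have made 42% of their change in bond order on average at the transition state, and the saddle point is central.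

How high is the climb to such a four-membered arrangement? The calculation finds a barrier of 46.5 kcal/mol above the separate reactants. How do the two sides compare? The step comes with a reaction energy of -51.4 kcal/mol. For the way back, splitting the product again into the two alkynes, there is a reverse barrier of 97.9 kcal/mol above the product.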